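The forecaster had the drawn structures, the list of bonds that change, the level and the medium in front of it. It had no energy, no length and no other number from the calculation. The step on the page is `CC(C)(C)[C:5]1=[C:1](C)[CH2:9][C:8](=[O:3])[CH2:2]1>>CC(C)(C)[C:5]([C:1](C)=[CH2:9])=[CH2:2].[C-:8]#[O+:3]`.

As drawn, from left to right, this step is a cheletropic loss of carbon monoxide from a cyclic ketone to a diene.

Read the drawing the way you would read any substrate. The ring has five atoms: C8, C2, C5, C1 and C9. C8 is the ketone carbon, with O3 on it, and its two neighbours C2 and C9 are methylene carbons. C5 and C1 carry the ring double bond; C5 bears a tert-butyl group and C1 a methyl group. Going to the right-hand side, C2-C8 and C9-C8 break, C2-C5 and C1-C9 each rise to a double bond, C8-O3 rises to a triple bond, and C5-C1 drops to a single bond. What leaves is carbon monoxide, and what stays behind is the diene `C=C(C)C(=C)C(C)(C)C`.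

The forecaster reasoned that the two ring bonds to C8 would break in one concerted event. It thought that two strong carbon-carbon single bonds would have to weaken at once, and that the gain from conjugation in the diene would come only late. The forecaster argued that opening the ring would let the diene twist, and that this would lower the barrier somewhat against the bare ring. It also expected the alkyl groups on C5 and C1 to steady the double-bond character building up at those carbons.

At the transition state the forecaster expected both ring bonds to be stretched and close to equal. It reasoned that relief next to the tert-butyl group would drive the C2 side first, and that C2-C8 would be slightly longer than C9-C8. It expected bond breaking to be well under way at that point, with the diene not yet planar or conjugated and the carbon monoxide still bound. The forecaster concluded that the transition state would be central and would not be late.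

How high is the climb from the ketone? Energies are given in electronic energy with zero-point energy at ωB97M-V/def2-TZVP//B3LYP-D3(BJ)/def2-SVP in the gas phase, unless something else is named, and a barrier is counted from the reactant at its lowest located minimum. The calculation gives a barrier of 58.4 kcal/mol in electronic energy with zero-point energy above the reactant at its lowest located minimum at ωB97M-V/def2-TZVP//B3LYP-D3(BJ)/def2-SVP in the gas phase. The blind forecast of 45.0 kcal/mol for the barrier in electronic energy with zero-point energy above the reactant at its lowest located minimum at ωB97M-V/def2-TZVP//B3LYP-D3(BJ)/def2-SVP in the gas phase lies 13.4 kcal/mol under the calculated value. The whole step, from the ketone to its two products, comes out at a 22.7 kcal/mol reaction energy in electronic energy with zero-point energy between the separate, relaxed molecules of the two sides at ωB97M-V/def2-TZVP//B3LYP-D3(BJ)/def2-SVP in the gas phase.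

Next come the two ring bonds. The path opens with C2-C8 at 1.53 Å at the reactant end of the path and C9-C8 at 1.53 Å. The side next to the tert-butyl group comes in with C2-C8 at 2.10 Å at the transition state. The forecast of 2.20 Å for C2-C8 is 0.10 Å longer than the calculated value and counts as a hit. Across the ring, the other side shows C9-C8 at 2.13 Å. The forecast of 2.12 Å for C9-C8 is 0.01 Å shorter than the calculated value and counts as a hit.

This optimised structure has a single imaginary frequency of 511i cm-1. Of the stretching of the two breaking bonds in the imaginary mode, C2-C8 makes up 51%, and of the stretching of the two breaking bonds in the imaginary mode, C9-C8 makes up 49%.

The bond orders are of Wiberg's kind, in the IAO basis and the charges are IAO charges, at B3LYP-D3(BJ)/def2-SVP. The two bonds to the ketone carbon appear as C2-C8 with a bond order of 0.41 at the transition state and C9-C8 with a bond order of 0.40. The carbon chain of the coming diene has C2-C5 with a bond order of 1.41, C1-C9 with a bond order of 1.42 and C5-C1 with a bond order of 1.35. The departing group has C8-O3 with a bond order of 2.23.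

On the charges, the ketone carbon carries 0.40 e on C8 at the reactant end of the path, against 0.20 e on C8 at the transition state. The methylene carbon next to C5 carries -0.30 e on C2 at the reactant end of the path, against -0.27 e on C2 at the transition state. The one next to C1 carries -0.30 e on C9 at the reactant end of the path, against -0.27 e on C9 at the transition state.

Now the shape of the path. Along the path the bonds change in one stage, and along the path C9-C8 and C2-C8 change together. The calculation reports a synchronicity of 0.99 at the transition state. C2-C8 has covered 58% of the way to its product bond order at the transition state, and C9-C8 has covered 59% of the way to its product bond order. The two breaking bonds have made 58% of their change in bond order on average. At the transition state, C9-C8 and C2-C8 are about equally far along. The blind forecast that the transition state would be central holds: the transition state is central.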